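How far does the barrier of this step depend on the kind of calculation, and what do I allow for on the next step like it?

Here is the step as drawn: `CC[B:8](CC)[CH2:4][C:1](C(C)C)=[O:7]>>CC[B:8](CC)[O:7][C:1](C(C)C)=[CH2:4]`. As drawn, from left to right, this step is a 1,3-shift of boron from carbon to oxygen in an alpha-boryl ketone.

Look at what sits around the reacting atoms. B8 carries two ethyl groups, and its remaining bond goes to C4, a methylene carbon with two hydrogens. C4 is joined to the carbonyl carbon C1, whose other substituent is an isopropyl group. C1 is double-bonded to O7, and O7 bears nothing else in the reactant, a neutral ketone with no ring. At boron, B8-O7 forms and B8-C4 breaks. Between those two ends, C4-C1 rises to a double bond and C1-O7 drops to a single bond. What is new in the product is an oxygen-boron bond and a carbon-carbon double bond: O7 now bears B8 and C1, and C4 is a methylene end on C1.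

Geometries from B3LYP-D3(BJ)/def2-SVP; on them electronic energies in the gas phase, barriers from the reactant at its lowest located minimum. This step's barrier is 7.1 kcal/mol at M06-2X/def2-TZVP and 7.7 kcal/mol at ωB97M-V/def2-TZVP: it moves by +0.6 kcal/mol. Over 88 steps of the class, computed alike, that change has a median of +0.5 kcal/mol; its middle eight tenths run from +0.1 kcal/mol to +1.0 kcal/mol: this step lies inside that span. At +0.5 kcal/mol the class's median move adds little, so the allowance matters most; for a next step of this class computed alike, add the class's median to its barrier at M06-2X/def2-TZVP and allow 0.5 kcal/mol either way for the barrier at ωB97M-V/def2-TZVP: eight of ten or more of the steps counted came within the allowance. If nothing is added, this step's barrier at M06-2X/def2-TZVP is 0.6 kcal/mol off the one at ωB97M-V/def2-TZVP; the sum with the median, 7.6 kcal/mol, is 0.1 kcal/mol off, within the allowance. This step is not among the 88 steps counted.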